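Which groups sit on the reacting atoms in `N#Cc1ccc([N:5]=[N+:2]=[N-:6])cc1.C/[CH:9]=[CH:4]/CC#N>>C[C@H:9]1[N:6]=[N:2][N:5](c2ccc(C#N)cc2)[C@@H:4]1CC#N`? N5 carries a benzene ring with a cyano group para to it. C9 carries a methyl group and C4 a cyanomethyl group. N6 is the terminal nitrogen of the azide and N2 its central one. The new bonds N5-C4 and N6-C9 form, C4-C9 drops to a single bond, and N5-N2 drops to a single bond.

As drawn, from left to right, this step is a 1,3-dipolar cycloaddition of an azide to an alkene.

How high should the climb be, and how much energy should the step release? The forecaster reasoned that the para cyano group would lower the accepting orbital of the azide and help a little. The forecaster thought that the cyano group on the side chain would exert only a weak inductive pull. It reasoned that the donor-acceptor gap with a plain alkyl alkene would remain large. The loss of conjugation and the bending of the azide should govern the barrier. It reasoned that trading pi bonds for sigma bonds would make the ring closure exothermic in electronic energy.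

What does the calculation find for the climb? Unless the sentence names something else, read every energy as electronic energy at ωB97M-V/def2-TZVP on geometries from B3LYP-D3(BJ)/def2-SVP in the gas phase and every barrier as measured from the separated molecules. This saddle point stands at a barrier of 19.5 kcal/mol above the separated molecules, in electronic energy at ωB97M-V/def2-TZVP//B3LYP-D3(BJ)/def2-SVP in the gas phase. The blind forecast of 24.0 kcal/mol for the barrier in electronic energy above the separated molecules at ωB97M-V/def2-TZVP//B3LYP-D3(BJ)/def2-SVP in the gas phase lies 4.5 kcal/mol over the calculated value.

Which kind of energy does that number leave out? Zero-point energy brings a barrier of 20.6 kcal/mol above the separated molecules, in electronic energy with zero-point energy at ωB97M-V/def2-TZVP//B3LYP-D3(BJ)/def2-SVP in the gas phase. The enthalpy of activation is the enthalpy difference between the saddle point and the separated molecules: electronic energy plus zero-point and thermal energy of motion, plus the pressure-volume term. For this step the calculation shows a barrier of 20.1 kcal/mol above the separated molecules, in enthalpy at ωB97M-V/def2-TZVP//B3LYP-D3(BJ)/def2-SVP in the gas phase. Going from electronic energy to enthalpy at B3LYP-D3(BJ)/def2-SVP in the gas phase moves the barrier, counted from the separated molecules, by 0.6 kcal/mol: the two values count as about the same. The next kind of energy comes as a barrier of 33.5 kcal/mol above the separated molecules, in free energy (harmonic, 1 atm) at ωB97M-V/def2-TZVP//B3LYP-D3(BJ)/def2-SVP in the gas phase. Going from electronic energy to free energy (harmonic, 1 atm) at B3LYP-D3(BJ)/def2-SVP in the gas phase raises the barrier, counted from the separated molecules, by 14.0 kcal/mol. A change of standard state brings a barrier of 31.6 kcal/mol above the separated molecules, in free energy (harmonic, 1 M) at ωB97M-V/def2-TZVP//B3LYP-D3(BJ)/def2-SVP in the gas phase. The treatment of low modes brings a barrier of 34.8 kcal/mol above the separated molecules, in free energy (low modes after Grimme, 1 atm) at ωB97M-V/def2-TZVP//B3LYP-D3(BJ)/def2-SVP in the gas phase. With that treatment and the other standard state, the climb comes out as a barrier of 32.9 kcal/mol above the separated molecules, in free energy (low modes after Grimme, 1 M) at ωB97M-V/def2-TZVP//B3LYP-D3(BJ)/def2-SVP in the gas phase.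

What do other levels make of the same structures? Keeping the structures of the saddle point and of the minima on both sides as B3LYP-D3(BJ)/def2-SVP gave them, the barrier in electronic energy above the separated molecules in the gas phase is 13.0 kcal/mol at B3LYP-D3(BJ)/def2-SVP, 16.3 kcal/mol at M06-2X/6-31G(d), 13.2 kcal/mol at PBE0-D3(BJ)/def2-SVP, 21.7 kcal/mol at ωB97X-D/def2-TZVP and 19.5 kcal/mol at ωB97M-V/def2-TZVP. Taking each in turn, set against B3LYP-D3(BJ)/def2-SVP, M06-2X/6-31G(d)//B3LYP-D3(BJ)/def2-SVP raises the barrier, counted from the separated molecules, by 3.3 kcal/mol; both barriers are in electronic energy in the gas phase. Next, set against B3LYP-D3(BJ)/def2-SVP, PBE0-D3(BJ)/def2-SVP//B3LYP-D3(BJ)/def2-SVP moves the barrier, counted from the separated molecules, by 0.2 kcal/mol: the two values count as about the same; both barriers are in electronic energy in the gas phase. Then, set against B3LYP-D3(BJ)/def2-SVP, ωB97X-D/def2-TZVP//B3LYP-D3(BJ)/def2-SVP raises the barrier, counted from the separated molecules, by 8.7 kcal/mol; both barriers are in electronic energy in the gas phase.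

Where does the step lead? The path ends with a -23.8 kcal/mol reaction energy between the minima at the two ends of the path, in electronic energy at ωB97M-V/def2-TZVP//B3LYP-D3(BJ)/def2-SVP in the gas phase. The geometry's own method has a -19.6 kcal/mol reaction energy between the minima at the two ends of the path, in electronic energy at B3LYP-D3(BJ)/def2-SVP in the gas phase. The relaxed molecules show a -31.7 kcal/mol reaction energy between the separate, relaxed molecules of the two sides, in electronic energy at ωB97M-V/def2-TZVP//B3LYP-D3(BJ)/def2-SVP in the gas phase. The blind forecast of -25.0 kcal/mol for the reaction energy in electronic energy between the separate, relaxed molecules of the two sides at ωB97M-V/def2-TZVP//B3LYP-D3(BJ)/def2-SVP in the gas phase lies 6.7 kcal/mol over the calculated value.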